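Take the reaction as drawn: `Fc1cc(F)cc([C@H:9]2[CH2:3][CH:5]=[N:7]2)c1>>Fc1cc(F)cc(/[CH:9]=[N:7]\[CH:5]=[CH2:3])c1`. Start with what sits on the reacting atoms. C9 carries one hydrogen and an aryl group, a phenyl ring with two fluorines, each meta to the point of attachment. C3 is a methylene carbon with two hydrogens. C5 carries one hydrogen, and N7 carries no hydrogen at all, being bonded to C5 and C9. The reactant's ring is four-membered: three carbons and one nitrogen, with one carbon-nitrogen double bond inside it. C9 is drawn as a stereocentre, and the aryl group is the one substituent on the ring apart from hydrogens.

Now walk round the ring, atom by atom, and read across to the right-hand side. C3 and C9 are bonded on the left and apart on the right, so C3-C9 breaks. That is the one bond that goes. No bond forms between atoms that start out unbonded. The other three ring bonds stay but change their order. C3-C5 rises to a double bond, which turns the methylene carbon into the terminal end of a vinyl group. N7-C9 rises to a double bond, which gives an imine carbon attached to the aryl ring. C5-N7 drops to a single bond. The product is thus an open chain of C3, C5, N7 and C9, with two double bonds joined through C5-N7, and with the nitrogen inside the chain. The aryl group hangs on the end of that chain, at C9. The aryl ring keeps all its bonds, and neither fluorine lies on a bond that changes. C9 is no stereocentre in the product, and the drawing has the aryl group and the vinyl group cis across N7-C9.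

The drawing says nothing about the height of the barrier for this change.

No structure was relaxed in a solvent: each number there rests on single points at the gas-phase geometries and is set against the gas phase; energies are electronic, at B3LYP-D3(BJ)/def2-SVP, the barrier counted from the minimum at the reactant end of the path; 0.5 kcal/mol or less counts as about the same. The calculation gives this ring opening a barrier of 34.7 kcal/mol in the gas phase. With the conductor-like model, acetonitrile raises the barrier by 0.1 kcal/mol; toluene leaves it unchanged to the tenth of a kcal/mol: both count as about the same as in the gas phase. With SMD, acetonitrile raises the barrier by 1.1 kcal/mol; toluene raises it by 1.1 kcal/mol. Between the conductor-like model and SMD the barrier differs most for toluene: by 1.1 kcal/mol, SMD's being the higher. By charge is meant the IAO charge. The labelled atoms are the ring atoms C3, C5, N7 and C9: C3-C9 breaks, C3-C5 rises to a double bond, N7-C9 rises to a double bond, and C5-N7 drops to a single bond. Signs aside, the labelled atoms bear about as much charge at the transition state as at the reactant end of the path. In every 100 steps computed alike whose labelled atoms bear about as much charge, signs aside, at the transition state, acetonitrile in the conductor-like model lowers the barrier in 48, raises it in 17 and leaves it about the same in 35: this step belongs to the 35 with about the same barrier; in SMD acetonitrile raises this step's barrier.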